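As drawn, the reaction `CC(C)(C)[NH2+:3][BH3-:1].C[C:5](C(F)(F)F)=[O:7]>>CC(C)(C)[NH:3][BH2:1].C[C@@H:5](C(F)(F)F)[OH:7]` has a tert-butyl group on N3, while the carbonyl carbon C5 bears a methyl group and a trifluoromethyl group and is double-bonded to O7. As drawn, from left to right, this step is a transfer of two hydrogens from an amine borane to a carbonyl group. The amine borane `[BH3-:1][NH2+:3]C(C)(C)C` joins N3 to B1 by a single bond. N3 carries a formal positive charge and four substituents: the tert-butyl group, B1, H3 and one further hydrogen. B1 carries a formal negative charge and three hydrogens, one of which is H1. The ketone `C[C:5](=[O:7])C(F)(F)F` has no hydrogen on C5. Its three fluorine atoms all stand on the trifluoromethyl carbon, one bond out from C5.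

The two hydrogens that react sit on neighbouring atoms of the amine borane: H1 on boron and H3 on nitrogen. The two bonds that break are B1-H1 and H3-N3. The two bonds that form are H1-C5 and H3-O7, one at each end of the carbonyl group, with hydrogen H1 on the carbon and hydrogen H3 on the oxygen. C5-O7 drops to a single bond. B1-N3 is a single bond in both drawings.

The products are `[BH2:1][NH:3]C(C)(C)C` and the secondary alcohol `C[C@H:5]([OH:7])C(F)(F)F`. In the first of these, neither B1 nor N3 carries a formal charge, and B1 now bears two hydrogens. In the alcohol, C5 now bears a hydrogen, a hydroxyl group, a methyl group and a trifluoromethyl group, and it is drawn with one configuration.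

Geometries from B3LYP-D3(BJ)/def2-SVP; on them electronic energies in the gas phase, barriers from the complex of the two partners. The two molecules first bind to a complex that lies 12.4 kcal/mol below them at B3LYP-D3(BJ)/def2-SVP; the saddle point lies above that complex and 7.4 kcal/mol below the separated molecules: hence the barriers here count from the complex. Keep basis-set superposition in mind: with a double-zeta basis, partners that sit close use each other's basis functions, so the complex and the saddle point both come out a few kcal/mol too low relative to the separated molecules. +3.9 kcal/mol: by so much this step's barrier moves from B3LYP-D3(BJ)/def2-SVP, 5.0 kcal/mol, to ωB97M-V/def2-TZVP, 8.9 kcal/mol. Over 155 steps of the class, computed alike, that change has a median of +3.4 kcal/mol; its middle eight tenths run from +2.4 kcal/mol to +4.3 kcal/mol: this step lies inside that span. A next step of this class computed alike: its barrier at B3LYP-D3(BJ)/def2-SVP plus the class's median, give or take 1.0 kcal/mol, is what to expect at ωB97M-V/def2-TZVP: it held in eight of ten or more of these steps. For this step too the sum came within the allowance: 8.4 kcal/mol, 0.5 kcal/mol from its barrier at ωB97M-V/def2-TZVP; with nothing added the two barriers lie 3.9 kcal/mol apart; this step is one of the 155 steps counted.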